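I start with what is drawn. The reactant is `C[C@@:9](C(F)F)([CH2:7][CH:4]=[CH2:2])[CH:8]=[CH2:5]`. C9 has four carbon neighbours: a methyl group, a difluoromethyl group, the methylene C7 and the vinyl carbon C8. C8 is double-bonded to the terminal methylene C5. C7 leads on to C4, and C4 is double-bonded to the terminal methylene C2. The chain runs C2, C4, C7, C9, C8, C5. Two alkene ends, C2 and C5, with a single bond in the middle.

Now the product, `C/[C:9](C(F)F)=[CH:8]\[CH2:5][CH2:2][CH:4]=[CH2:7]`. I compare bond by bond. C2-C5 forms. C7-C9 breaks. C4-C7 rises to a double bond. C9-C8 rises to a double bond. C2-C4 drops to a single bond. C8-C5 drops to a single bond. The methyl and difluoromethyl groups stay on C9, which ends up as an alkene carbon. The reacting atoms close a ring of six atoms at the transition state, and the shape asked about is the boat.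

What would one expect with no numbers at hand? The forecaster reasoned that this is a sigmatropic shift through one cyclic transition state, so the path should be a single smooth stage. The forecaster thought the two substituents on C9 weaken C7-C9 and should support the allyl fragment that holds C9. It therefore expected C7-C9 to change before C2-C5. The forecaster judged the reaction to be downhill, since the product should carry an alkene with three substituents. It expected a transition state around the middle of the path. For the height, the forecaster argued that the boat should cost extra through the eclipsed allyl units, and that the substitution at C9 and the driving force should take some of that back.

Now I walk the path. Two conventions before I go. For the energies, unless something else is named, an energy here is an electronic energy at B3LYP-D3(BJ)/def2-SVP in the gas phase, and a barrier is counted from the minimum at the reactant end of the path. For the bonds, by bond order is meant the Wiberg bond order in the IAO basis.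

I stop near the reactant end and look at the two sigma positions, the gap between the terminal carbons and the bond at the quaternary carbon. There, at 3% of the stretch of the path in which the bonds change the electronic energy at B3LYP-D3(BJ)/def2-SVP in the gas phase is 19.2 kcal/mol above the minimum at the reactant end of the path, with C2-C5 at 2.72 Å (bond order 0.03), C7-C9 at 1.73 Å (0.86).

Next question: where is the top? The calculation answers that the transition state lies at 51% of the stretch of the path in which the bonds change. On that location, the blind forecast that the transition state would be central holds: judged by how far the bond changes have come, the transition state is central.

How high is the top? The saddle point stands for a barrier in electronic energy above the minimum at the reactant end of the path at B3LYP-D3(BJ)/def2-SVP in the gas phase that comes to 38.2 kcal/mol. A single-point energy on the same geometry yields a barrier in electronic energy above the minimum at the reactant end of the path at ωB97M-V/def2-TZVP//B3LYP-D3(BJ)/def2-SVP in the gas phase that comes to 46.6 kcal/mol. The blind forecast of 38.0 kcal/mol for the barrier in electronic energy above the minimum at the reactant end of the path at B3LYP-D3(BJ)/def2-SVP in the gas phase came out 0.2 kcal/mol too low, which counts as a hit.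

Which of the two sigma bonds is further at the top? In the computed bond orders, C7-C9 is further along than C2-C5 at the transition state. The halfway marks come next: C7-C9 reaches half of its change at 42% of the stretch of the path in which the bonds change, and C2-C5 reaches half of its change at 60% of that stretch. As to the sequence, the blind forecast that C7-C9 would change before C2-C5 along the path has the numbers leaning in its favour: they put C7-C9 ahead, though not by enough on every measure for a firm call.

I move to the product end and look at the same two pairs of atoms again. Here at 98% of the stretch of the path in which the bonds change the electronic energy at B3LYP-D3(BJ)/def2-SVP in the gas phase is 16.0 kcal/mol above the minimum at the reactant end of the path, with C2-C5 at 1.69 Å (bond order 0.90), C7-C9 at 2.67 Å (0.03).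

One thing left, the outline of the whole profile: the blind forecast that the path would run in one stage holds: the path has a single stage.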